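Reading `C[C:8](C)=[O+:4][O-:9].FC(F)C[OH:6]>>C[C:8](C)([O:4][OH:9])[O:6]CC(F)F`, the bonds to make are C8-O6 and O9-H6, and the bond to break is O6-H6. The step drawn here, read from left to right, is an addition of the O-H bond of a single water or alcohol molecule across a carbonyl oxide, computed in the gas phase. The carbonyl oxide on the left is the one built on acetone: C8 carries two methyl groups and a double bond to O4, O4 has the formal plus charge, and O9, bonded to O4, has the formal minus charge. The alcohol is difluoroethanol: O6 carries H6 and a methylene group, and the next carbon along carries two fluorines and one hydrogen. H6 passes from O6 to O9. C8-O4 drops to a single bond. On the right stands one neutral molecule, with no formal charge on any atom. Its C8 has four single bonds: to the two methyl carbons, to O4 and to O6. O4 and O9 form a hydroperoxide end with the former H6 on O9, and O6 is now an ether oxygen linking C8 to the difluoroethyl chain. The comparison is of electronic energies in the gas phase; a reaction energy is the difference between the separate, relaxed molecules of the two sides; the geometries come from B3LYP-D3(BJ)/def2-SVP and stay the same at both levels. For this step the calculation gives a reaction energy of -42.3 kcal/mol at M06-2X/def2-TZVP and of -40.8 kcal/mol at ωB97M-V/def2-TZVP; that is a shift of +1.5 kcal/mol. Within the class, over 95 counted steps, the shift has a median of +1.6 kcal/mol, eight of ten from +0.5 kcal/mol to +2.2 kcal/mol; this step, one of those counted, lies inside that span. As to a further step of the class, the estimate of the reaction energy at ωB97M-V/def2-TZVP is the value at M06-2X/def2-TZVP plus 1.6 kcal/mol; 1.1 kcal/mol is the margin, that span's farthest reach from its median; that margin is on the change of level alone. For this step the rule yields -42.3 kcal/mol plus 1.6 kcal/mol, that is -40.7 kcal/mol, where ωB97M-V/def2-TZVP gives -40.8 kcal/mol; the two values lie 0.1 kcal/mol apart, inside the margin.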